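`Cl[C:7]#[N+:9][O-:3].C/[N:5]=[CH:4]/CC(F)(F)F`

When only the group on C7 is swapped, what else changes along with the barrier?

Let us take this slowly and begin with the drawing, using the chloro member as our example: `Cl[C:7]#[N+:9][O-:3].C/[N:5]=[CH:4]/CC(F)(F)F>>C[N:5]1[C:7](Cl)=[N:9][O:3][C@@H:4]1CC(F)(F)F`. One partner is `[O-:3][N+:9]#[C:7]Cl`, a chain of three atoms, C7, N9 and O3, with a triple bond between C7 and N9, a formal plus on N9 and a formal minus on O3. Chlorine sits directly on C7. The other partner is `C/[N:5]=[CH:4]/CC(F)(F)F`. Its N5 carries a methyl group and is doubly bonded to C4, and C4 carries a hydrogen and a methylene that leads on to a trifluoromethyl group.

Now compare the two sides of the arrow. Two bonds form: C7-N5 and O3-C4. Nothing is drawn as breaking. C7-N9 drops to a double bond, and N5-C4 drops to a single bond. The bond between N9 and O3 is drawn single on both sides. The product ring as drawn has five members: N5, C7, N9, O3 and C4, closing back on N5. In that ring, C7 still bears its group, N5 still bears its methyl group, and C4 still bears its hydrogen and its methylene. At the transition state the reacting atoms form a ring of five atoms.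

The other three members are built the same way, and only the first partner is redrawn. In the hydrogen member it is `[CH:7]#[N+:9][O-:3]`, with a hydrogen on C7. In the vinyl member it is `C=C[C:7]#[N+:9][O-:3]`, where C7 is joined to a carbon that is doubly bonded to a further carbon. In the trifluoromethyl member it is `[O-:3][N+:9]#[C:7]C(F)(F)F`, where C7 is joined to a carbon bearing three fluorines. The second partner, the new bonds and the ring size stay the same in all four.

Notice where the difference sits. The varied group stands directly on C7, one of the atoms that takes up a new bond. From C7 the chain runs through N9 to O3, the atom at the other new bond. The drawings also let us sort the members into two pairs. The hydrogen and chloro members put a single atom on C7, while the vinyl and trifluoromethyl members put on it a carbon that carries further atoms.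

That leaves two questions. How high is the barrier in each member, and which other quantity changes with it?

One convention comes before any number: unless something else is named, an energy here is an electronic energy at ωB97M-V/def2-TZVP on geometries from B3LYP-D3(BJ)/def2-SVP in the gas phase, and a barrier is counted from the separated molecules. Take the pair with a single atom on C7. For these two, the calculation finds that the barrier in electronic energy above the separated molecules at ωB97M-V/def2-TZVP//B3LYP-D3(BJ)/def2-SVP in the gas phase for the hydrogen member, 13.1 kcal/mol, is higher than that for the chloro member, 7.6 kcal/mol. Now take the pair joined to C7 through carbon. Here the computed result is that the barrier in electronic energy above the separated molecules at ωB97M-V/def2-TZVP//B3LYP-D3(BJ)/def2-SVP in the gas phase for the vinyl member, 8.8 kcal/mol, and that for the trifluoromethyl member, 8.5 kcal/mol, are about the same. Over all four members, the computed barriers span a range of 5.5 kcal/mol between the lowest and the highest value of the barrier in electronic energy above the separated molecules at ωB97M-V/def2-TZVP//B3LYP-D3(BJ)/def2-SVP in the gas phase in the series.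

Next we look inside the transition state, and two terms need fixing for that: by bond order is meant the Wiberg bond order in the IAO basis, by charge the IAO charge, at B3LYP-D3(BJ)/def2-SVP. Where on the path do the saddle points lie? The transition state is early in all four members.

How far has each new bond come at that point? Take the bond at the atom that bears the group. Here C7-N5 has covered 26% of the way to its product bond order at the transition state of the chloro member, and C7-N5 has covered 31% of the way to its product bond order at the transition state of the hydrogen member. Of the other two members, C7-N5 has covered 29% of the way to its product bond order at the transition state of the vinyl member, while C7-N5 has covered 33% of the way to its product bond order at the transition state of the trifluoromethyl member.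

And O3-C4, at the other end of the ring? In rising order of the share of its change in bond order that O3-C4 has made at the transition state: the trifluoromethyl member, 7%; the chloro member, 14%, and the hydrogen member, 16%, and the vinyl member, 16%, about the same. Set the two new bonds of the trifluoromethyl member side by side: at the transition state of the trifluoromethyl member, O3-C4 is less advanced than C7-N5.

Charges are the next quantity to ask about, one atom at a time. The natural place to begin is the atom that carries the varied group. Computed across the members, in rising order of the charge on C7 at the transition state: the hydrogen member, -0.10 e; the chloro member, -0.03 e, and the trifluoromethyl member, -0.03 e, about the same; the vinyl member, 0.08 e. What about its new neighbour, the nitrogen with the methyl group? For that atom, in rising order of the charge on N5 at the transition state: the vinyl member, -0.22 e, and the chloro member, -0.21 e, and the hydrogen member, -0.20 e, about the same; the trifluoromethyl member, -0.15 e.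

The last quantity to look at belongs to the whole reaction, running from the separate molecules on the left of the arrow to the ring on the right. Computed across the four members, in rising order of the reaction energy in electronic energy between the separate, relaxed molecules of the two sides at ωB97M-V/def2-TZVP//B3LYP-D3(BJ)/def2-SVP in the gas phase: the chloro member, -54.9 kcal/mol; the trifluoromethyl member, -49.5 kcal/mol; the vinyl member, -45.1 kcal/mol, and the hydrogen member, -44.5 kcal/mol, about the same. Does the reaction energy go along with the barrier here?

Among the four members, in every pair that differs in both, the lower barrier in electronic energy above the separated molecules at ωB97M-V/def2-TZVP//B3LYP-D3(BJ)/def2-SVP in the gas phase goes with the lower reaction energy between the separate, relaxed molecules of the two sides; in one further pair the barrier differs though the reaction energy does not.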